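At the reactant end of the path stand two molecules, and the reaction as drawn is `Brc1ccc([NH2+:4][BH3-:3])cc1.C[N:1]=[CH2:8]>>Brc1ccc([NH:4][BH2:3])cc1.C[NH:1][CH3:8]`. The molecule on the left, `Brc1ccc([NH2+:4][BH3-:3])cc1`, has a benzene ring with a bromine atom on one carbon and the nitrogen N4 on the carbon opposite. N4 carries a formal plus charge and is bonded to the ring, to the boron atom B3 and to two hydrogens, one of them H4. B3 carries a formal minus charge and holds three hydrogens, one of them H3. The molecule on the right, `C[N:1]=[CH2:8]`, has a methyl group on N1 and a double bond from N1 to the methylene end C8.

As drawn, from left to right, this step is a transfer of two hydrogens from an amine borane to an imine.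

The labels tell which atoms have to change partners. H4 goes from N4 to N1, and H3 goes from B3 to C8, so each hydrogen ends up on one end of the double bond. Two bonds form, H4-N1 and H3-C8, and two break, H4-N4 and B3-H3. C8-N1 drops to a single bond. Two molecules stand on the product side as well: `[BH2:3][NH:4]c1ccc(Br)cc1`, in which N4 and B3 remain bonded, and `C[NH:1][CH3:8]`, in which C8 has become a methyl group. What is open is where the transition state lies, how high it stands, and in what order the bonds change.

Energies are given in electronic energy at B3LYP-D3(BJ)/def2-SVP in the gas phase and a barrier is counted from the complex of the two partners, unless something else is named. The bond orders are of Wiberg's kind, in the IAO basis.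

Where does the transition state lie on the path? 31% of the stretch of the path in which the bonds change lies before the transition state. The atoms to look at there are H4, N1 and N4. In the calculation, the point at 31% of the stretch of the path in which the bonds change has an electronic energy at B3LYP-D3(BJ)/def2-SVP in the gas phase of 15.9 kcal/mol above the complex of the two partners, with 1.14 Å for H4-N1 (bond order 0.62), 2.13 Å for H3-C8 (0.10), 1.52 Å for H4-N4 (0.26), 1.28 Å for B3-H3 (0.85).

How high is the barrier at that point? The path carries a barrier that comes to 15.9 kcal/mol above the complex of the two partners, in electronic energy at B3LYP-D3(BJ)/def2-SVP in the gas phase. Beside it stands a barrier that comes to 20.0 kcal/mol above the complex of the two partners, in electronic energy at ωB97M-V/def2-TZVP//B3LYP-D3(BJ)/def2-SVP in the gas phase.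

Is this transition state early or late? Early or late is judged here by the bond orders: on average the four forming and breaking bonds have come 38% of their way at the transition state (early under 40%, late over 60%), which makes it early; the place on the way, in per cent of the stretch, is a second measure.

Which of the two new bonds has come further at the transition state? H4-N1 is further along than H3-C8 at the transition state. And which of the two bonds that break? At the transition state, B3-H3 is less advanced than H4-N4.

Do the bonds change together or one after the other? Along the path H4-N4 changes before B3-H3, and along the path H3-C8 lags behind H4-N1. Where on the stretch does each bond reach the midpoint of its change? H4-N4 has made half of its change by 25% of the stretch of the path in which the bonds change, and H4-N1 has made half of its change by 26% of that stretch. B3-H3 has made half of its change by 61% of that stretch, and H3-C8 has made half of its change by 64% of that stretch. The path has a single stage.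

The atoms to look at now are H3, C8 and B3. The path then passes a place where the point at 97% of the stretch of the path in which the bonds change has an electronic energy at B3LYP-D3(BJ)/def2-SVP in the gas phase of 17.4 kcal/mol below the complex of the two partners, with 1.01 Å for H4-N1 (bond order 0.89), 1.13 Å for H3-C8 (0.86), 2.07 Å for H4-N4 (0.02), 1.93 Å for B3-H3 (0.08). At 97% of that stretch the path is not yet at its end: the energy there lies 9.4 kcal/mol above the minimum at the product end of the path. The calculation gives a reaction energy that comes to -26.8 kcal/mol between the minima at the two ends of the path, in electronic energy at B3LYP-D3(BJ)/def2-SVP in the gas phase.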